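Here is the step on the board, and you read it from left to right: `O=[S@@:9](C1OCCO1)[O:7][CH2:4][C:2]#[CH:3]>>O=[S@:9](C1OCCO1)([CH:3]=[C:2]=[CH2:4])=[O:7]`. What stands on the reacting atoms on the left? S9 carries an oxo oxygen, O7 and a ring carbon; that carbon belongs to a five-membered ring of three carbons and two oxygens, and both ring oxygens are bonded to it. O7 links S9 to C4, a methylene carbon, and C4 is bonded to C2, the inner carbon of a triple bond whose outer end, C3, bears one hydrogen. As drawn, from left to right, this step is a [2,3] rearrangement of a propargyl sulfinate to an allenyl sulfone. And the right-hand molecule? Its S9 has two doubly bonded oxygens, the ring carbon and C3, while C3, C2 and C4 make a chain of two cumulated double bonds with a methylene end at C4. Which bond is new? C3-S9 forms, joining the outer alkyne carbon to sulfur. Which bond is gone? C4-O7 breaks, and O7 is then bonded to S9 alone, where O7-S9 rises to a double bond. Along the chain, C2-C4 rises to a double bond, and C3-C2, triple on the left, is a double bond on the right. At the transition state the reacting atoms form a ring of five atoms. The energies are electronic, in the gas phase; each reaction energy is taken between the reactant and the product, each at its lowest located minimum; both levels are run on one set of geometries, from B3LYP-D3(BJ)/def2-SVP. For this step the calculation gives a reaction energy of -9.8 kcal/mol at M06-2X/def2-TZVP and of -12.9 kcal/mol at ωB97M-V/def2-TZVP: a shift of -3.1 kcal/mol. For this class (78 counted steps), the shift has its median at -3.1 kcal/mol; -3.6 kcal/mol to -2.5 kcal/mol holds eight of ten; among those counted, this step lies inside that span. For a further step of this class, take 3.1 kcal/mol off the value at M06-2X/def2-TZVP, and the result estimates that step's reaction energy at ωB97M-V/def2-TZVP, give or take 0.6 kcal/mol, as far as that span reaches from the median; the margin tells how well the one level can stand in for the other in this class, not how accurate either is. Worked on this step, -9.8 kcal/mol less 3.1 kcal/mol makes -12.9 kcal/mol: the value at ωB97M-V/def2-TZVP, to the tenth.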